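At the reactant end of the path no bond has started to change, and the two molecules stand as they are drawn on the left of `FC(F)(F)[C:5]#[N+:3][O-:2].CC[CH:9]=[S:4]>>CC[C@@H:9]1[O:2][N:3]=[C:5](C(F)(F)F)[S:4]1`. The step drawn here, read from left to right, is a 1,3-dipolar cycloaddition of a nitrile oxide to a thiocarbonyl group.

Take the nitrile oxide the way a chemist reads any reagent on a scheme, atom by atom along its chain. The chain runs from the trifluoromethyl group through C5 and N3 to O2. C5 is joined to N3 by a triple bond, and the trifluoromethyl group is the one other substituent on C5. N3 carries the formal plus charge and has no substituent of its own. O2 carries the formal minus charge and has N3 as its one neighbour.

The other molecule is a thioaldehyde, propanethial. C9 is joined to S4 by a double bond and carries one hydrogen and an ethyl group. S4 has C9 as its one neighbour.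

Now the bookkeeping between the two starting materials. Two bonds form. C5-S4 is a new bond between the nitrile oxide carbon and the sulfur. O2-C9 is a new bond between the oxygen and the thiocarbonyl carbon. The oxygen of one molecule therefore ends up on the carbon of the other, and the sulfur ends up on the carbon that bears the trifluoromethyl group. S4-C9 drops to a single bond. C5-N3 is drawn as a triple bond on the left and as a double bond on the right. No bond breaks as drawn, no atom leaves, and every atom on the left is found again on the right. The formal charges on N3 and O2 are gone from the product.

The product contains a ring of five atoms, running O2, N3, C5, S4, C9 and closing back on O2. C5 keeps its trifluoromethyl group and now stands between N3 and S4. C9 keeps its hydrogen and its ethyl group and now stands between O2 and S4; it is drawn as a stereocentre with one configuration.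

On the path between these two ends lies the saddle point, where the reacting atoms C5, N3, O2, C9 and S4 form a ring of five atoms.

At B3LYP-D3(BJ)/def2-SVP in the gas phase: electronic energies, counted from the complex of the two partners; a bond's progress is the share made of its change in Wiberg bond order between the path's two ends. 6.6 kcal/mol up to the saddle point, -39.4 kcal/mol from end to end of the path. The saddle point has C5-S4 at 2.43 Å (bond order 0.27) and O2-C9 at 2.54 Å (bond order 0.16). At the saddle point the two forming bonds have come 21% of their way on the mean; its class, 64 steps computed alike, has a median of 23%, with eight of ten from 18% to 24%: this step lies inside that span. Halved at the median of their reaction energies, -35.4 kcal/mol, these steps show a median of 20% at the saddle points of the more downhill half and of 24% in the other half: in this class the bonds have come less far at the saddle points of the more downhill steps; this step is of the more downhill half. Three classes computed alike, in the order of their median reaction energies, each with that median and with the median of how far the bonds have come at its saddle points: this step's own class, 64 steps: -35.4 kcal/mol, 23%; 97 steps of the kind a [3,3]-sigmatropic rearrangement of an allylic imidate to an amide (the Overman type): -19.2 kcal/mol, 45%; 344 steps of the kind a [1,7]-sigmatropic hydrogen shift: -0.8 kcal/mol, 50%. On a next step of this step's class allow for 5 points to either side of the class's median: eight of ten or more of its steps lie within that; less far the more downhill that next step is. For steps of this kind the more reliable ωB97M-V/def2-TZVP puts the reaction energy about 10 kcal/mol lower than B3LYP-D3(BJ)/def2-SVP does, which would make it about -49 kcal/mol for this step. At ωB97M-V/def2-TZVP the median reaction energy for this step's class would be about -45 kcal/mol in place of -35.4 kcal/mol.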